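`[Cl:4][C:1][Cl:3].CC(=O)[C:5]#[C:7]C(F)(F)F`

C1 carries two chlorine atoms, Cl3 and Cl4, and nothing else. C5 bears the acetyl group and C7 bears the trifluoromethyl group, and these two carbons share the triple bond. The step as drawn is `[Cl:4][C:1][Cl:3].CC(=O)[C:5]#[C:7]C(F)(F)F>>CC(=O)[C:5]1=[C:7](C(F)(F)F)[C@:1]1([Cl:4])[Cl:3]`. The bonds C1-C5 and C1-C7 form. The right-hand side draws C5 and C7 joined by a double bond, with the acetyl group still on C5 and the trifluoromethyl group still on C7.

As drawn, from left to right, this step is an addition of a singlet carbene to an alkyne (a cyclopropene forms).

What should the two groups on the alkyne do to the barrier? The forecaster pictured the carbene as an electrophile that draws electron density from the alkyne. It expected the acetyl group and the trifluoromethyl group to withdraw that density. It concluded that the attack would be weakened and the barrier raised.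

Which of the two new bonds should come first? The forecaster pictured an uneven approach of the carbene to the alkyne. It reasoned that the carbonyl group next to C5 could accept negative character at C5. It concluded that bonding should begin at C7 and that a partial negative charge would be left at C5. It therefore expected C1-C7 to form first and C1-C5 to close as the ring completes.

What shape should the path have? The forecaster expected one smooth stage and a central transition state.

The calculation now takes over from the structures. What follows is electronic energy at B3LYP-D3(BJ)/def2-SVP in the gas phase wherever nothing else is named, with each barrier counted from the complex of the two partners. By bond order is meant the Wiberg bond order in the IAO basis.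

How high is the barrier? The calculation gives a 3.2 kcal/mol barrier in electronic energy above the complex of the two partners at ωB97M-V/def2-TZVP//B3LYP-D3(BJ)/def2-SVP in the gas phase. The path itself has a 1.1 kcal/mol barrier in electronic energy above the complex of the two partners at B3LYP-D3(BJ)/def2-SVP in the gas phase. The blind forecast of 12.0 kcal/mol for the barrier in electronic energy above the complex of the two partners at B3LYP-D3(BJ)/def2-SVP in the gas phase was 10.9 kcal/mol too high.

Where does the transition state lie? The transition state comes at 14% of the stretch of the path in which the bonds change. The blind forecast that the transition state would be central does not hold: judged by how far the bond changes have come at the transition state, 13% on average (under 40% early, over 60% late), the transition state is early; the per cent of the stretch says where it lies on the way, which is another measure.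

Do the two new bonds change in sequence? At the transition state, C1-C7 and C1-C5 are about equally far along. The blind forecast that C1-C7 would change before C1-C5 along the path has the numbers leaning for it: past the transition state they put C1-C7 ahead, though not by enough on every measure for a firm call.

The atoms to look at next are C1, C5 and C7. 24% into the stretch of the path in which the bonds change, the electronic energy at B3LYP-D3(BJ)/def2-SVP in the gas phase stands at 0.5 kcal/mol above the complex of the two partners; C1-C5 is 2.71 Å long (bond order 0.20), C1-C7 is 2.18 Å long (0.29).

Then C1-C5 and C1-C7 are worth reading once more. 74% into that stretch the energy stands at -33.4 kcal/mol; C1-C5 is 2.08 Å long (bond order 0.58), C1-C7 is 1.46 Å long (1.04).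

At 74% of that stretch the path is not yet at its end: the energy there lies 32.3 kcal/mol above the minimum at the product end of the path. The step has a reaction energy in electronic energy between the minima at the two ends of the path at B3LYP-D3(BJ)/def2-SVP in the gas phase that comes to -65.7 kcal/mol.

How many stages does the path have? The blind forecast that the path would run in one stage holds: the path has a single stage.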